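Start with what sits on the reacting atoms in `N[C:5](=[O:9])/[C:4](O)=[CH:6]/O`. C5 is an amide carbon: it carries an amino group and the carbonyl oxygen O9. Next to it stands C4, which bears a hydroxyl group and is drawn with a double bond to C6. C6 is the end of the chain and holds one hydrogen and a second hydroxyl group. The product `N[C:5]1=[C:4](O)[CH:6](O)[O:9]1` is a ring of four atoms made of C5, C4, C6 and O9. To get there, C6-O9 forms. In the drawings C4-C6 drops to a single bond, C5-C4 rises to a double bond, and C5-O9 drops to a single bond. C6 ends up bearing two oxygen atoms.

What would one expect from the structures alone? The forecaster reasoned that a small unsaturated ring would cost the molecule a great deal. It reasoned that the starting material would also have to give up its flat, delocalized amide and enol arrangement. It thought that the amino group on C5 would push electron density toward O9 and ease the closure somewhat. It thought that the hydroxyl group on C6 would steady the product. On balance the forecaster expected a high barrier. The forecaster argued that the closure should run strongly against the energy gradient, so the transition state should look like the product. The forecaster pictured a single pericyclic closure that would pass through no intermediate.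

Now to the path itself, with two conventions set down beforehand. For all that comes next, energies are given in electronic energy at B3LYP-D3(BJ)/def2-SVP in the gas phase, unless something else is named, and a barrier is counted from the minimum at the reactant end of the path. For the bonding, by bond order is meant the Wiberg bond order in the IAO basis, by charge the IAO charge.

The thing to watch is the gap between O9 and C6. At the start of the bond changes the calculation gives this situation: 2% into the stretch of the path in which the bonds change, the electronic energy at B3LYP-D3(BJ)/def2-SVP in the gas phase stands at 36.9 kcal/mol above the minimum at the reactant end of the path; C6-O9 is 2.31 Å long (bond order 0.09).

Next, look at the same contact beyond the top of the profile. There, 77% into that stretch the energy stands at 51.9 kcal/mol; C6-O9 is 1.73 Å long (bond order 0.65).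

How high is the top between these two points? The calculation gives a barrier of 53.7 kcal/mol in electronic energy above the minimum at the reactant end of the path at B3LYP-D3(BJ)/def2-SVP in the gas phase. A second functional on the same geometries gives a barrier of 51.8 kcal/mol in electronic energy above the minimum at the reactant end of the path at ωB97M-V/def2-TZVP//B3LYP-D3(BJ)/def2-SVP in the gas phase. On the height, the blind forecast of 42.0 kcal/mol for the barrier in electronic energy above the minimum at the reactant end of the path at B3LYP-D3(BJ)/def2-SVP in the gas phase came out 11.7 kcal/mol too low.

Where on the path does the top lie? By the calculation, the transition state comes at 57% of the stretch of the path in which the bonds change. On the position, the blind forecast that the transition state would be late does not hold: judged by how far the bond changes have come, the transition state is central.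

Last comes the course of the path from one end to the other. On that point, the forecast that the path would run in one stage holds: the path runs in one stage.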